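Start with what sits on the reacting atoms in the drawing: `[CH:1]#[N+:4][CH2-:9].COc1cccc(C[C:6]#[CH:2])c1>>COc1cccc(C[C:6]2=[CH:2][CH2:9][N:4]=[CH:1]2)c1`. The step drawn here, read from left to right, is a 1,3-dipolar cycloaddition of a nitrile ylide to an alkyne. The nitrile ylide is a three-atom chain that carries only hydrogens. Its end carbon C1 has one hydrogen and a triple bond to N4, which bears the formal plus charge. The other end, C9, is a methylene carbon with the formal minus charge. The alkyne has a terminal carbon C2 with one hydrogen. Its inner carbon C6 carries a methylene link to a benzene ring, and a methoxy group sits meta to that link on the ring. Two bonds form, C1-C6 and C9-C2. New in the product is a five-membered ring of C1, N4, C9, C2 and C6, which carries no formal charges. In that ring C6-C2 is a double bond, N4 has a double bond to C1, and C9 is a ring methylene. Both barriers are electronic energies in the gas phase, counted from the separated molecules, on geometries from B3LYP-D3(BJ)/def2-SVP. 5.7 kcal/mol at B3LYP-D3(BJ)/def2-SVP, 7.3 kcal/mol at B3LYP-D3(BJ)/def2-TZVP: this step's barrier moves by +1.6 kcal/mol between the two. Computed alike, 415 steps of its class show a median move of +1.6 kcal/mol; eight of ten moves range from +1.3 kcal/mol to +2.2 kcal/mol: this step lies inside that span. The barrier at B3LYP-D3(BJ)/def2-TZVP of a next step computed alike is estimated by its barrier at B3LYP-D3(BJ)/def2-SVP with the class's median added, give or take 0.6 kcal/mol: the sum lay that near in eight of ten or more of the steps counted. This step's own barriers, 5.7 kcal/mol at B3LYP-D3(BJ)/def2-SVP and 7.3 kcal/mol at B3LYP-D3(BJ)/def2-TZVP, differ by 1.6 kcal/mol; once the median is added the distance is 0.0 kcal/mol (the sum: 7.3 kcal/mol): within the allowance. None of the 415 steps counted is this step.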